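Let us begin with the groups on and next to the reacting atoms, all of which you can read straight off the drawing: `N#Cc1ccc([C@@:8]2(c3ccccc3)[CH2:2][C:4](=O)[O:7]2)cc1>>N#Cc1ccc([C:8](c2ccccc2)=[CH2:2])cc1.O=[C:4]=[O:7]`. The step drawn here, read from left to right, is a loss of carbon dioxide from a beta-lactone ([2+2] cycloreversion to an alkene).

What does C8 carry? It carries two aryl groups: a plain phenyl ring, and a phenyl ring with a cyano group at the para position. Its other two bonds go to C2 and O7, so C8 holds no hydrogen at all. And C2? It is a methylene carbon with two hydrogens, set between C8 and C4. C4 is the carbonyl carbon of the ester group, bearing its doubly bonded oxygen, with C2 and O7 as its other two neighbours. O7 is the ring oxygen, bonded to C4 and C8. Every atom in the molecule is neutral as drawn.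

Now count the ring. The reactant holds one four-membered ring of three carbons and one oxygen, and the two aryl rings stand outside it.

Which bonds have to change to get you from the left side to the right? Walk round the ring. C2-C4 breaks, and C8-O7 breaks: these are two opposite sides of the ring. On the two remaining sides the atoms stay linked: C2-C8 rises to a double bond, and O7-C4 rises to a double bond. No bond forms between atoms that were apart in the reactant.

What comes out? On one side you have the alkene `[CH2:2]=[C:8](c1ccccc1)c1ccc(C#N)cc1`, in which C8 carries both aryl groups and C2 is the methylene end of the double bond. On the other side you have carbon dioxide, `O=[C:4]=[O:7]`, made of C4, O7 and the oxygen that C4 already carried. The cyano group stands in the alkene just as it stood in the reactant. One molecule has become two, and neither of them holds a four-membered ring.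

So where on the path from this ring to these two molecules does the saddle point lie, and where does this step stand among its like?

A bond's progress is the share made of its change in Wiberg bond order from end to end of the path; the energies, electronic, in the gas phase, at B3LYP-D3(BJ)/def2-SVP, count from the minimum at the reactant end of the path. The step has a barrier of 28.3 kcal/mol and a reaction energy of -17.8 kcal/mol. The saddle point in numbers: C2-C4 1.68 Å (bond order 0.69) and C8-O7 2.29 Å (bond order 0.14). At the saddle point the two breaking bonds have come 56% of their way on the mean; its class, 142 steps computed alike, has a median of 59%, with eight of ten from 57% to 60%: this step lies at the lower edge of that span, within a point of its end. Up to a reaction energy of -14.7 kcal/mol, their median, these steps make up the more downhill half, with saddle points at a median of 59%; the other half at 59%: within a point of each other: in this class the two halves do not part; this step is of the more downhill half. Beside two other classes computed alike, from the most downhill on, each with its median reaction energy and the median of how far the bonds have come at its saddle points: 410 steps of the kind a 1,3-dipolar cycloaddition of a nitrile sulfide to an alkene: -33.6 kcal/mol, 27%; this step's own class, 142 steps: -14.7 kcal/mol, 59%; 46 steps of the kind a 1,3-shift of a silyl group from nitrogen to oxygen: +9.2 kcal/mol, 51%. Of every 100 steps of this step's class 0 have the bond in C2-C4's place further along at the saddle point, 98 the one in C8-O7's place, and in 2 the two are level or no call can be made; in this step C8-O7 is the further along. A next step of this step's class has 2 points to allow for around the class's median: eight of ten or more of its steps keep within that. This step's barrier is better taken from ωB97M-V/def2-TZVP, which on the same geometries gives 35.9 kcal/mol. At ωB97M-V/def2-TZVP the median reaction energy for the 1,3-dipolar cycloaddition of a nitrile sulfide to an alkene would be about -44 kcal/mol in place of -33.6 kcal/mol.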